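`O=C[C:2]([CH:3]=[CH2:6])=[CH2:4].CC(=O)OC[CH:8]=[O:1]`

A formyl group sits on C2 of the diene `[CH2:6]=[CH:3][C:2](=[CH2:4])C=O`. C2 is an inner carbon, bonded to the terminus C4 and to C3, and C3 is bonded in turn to the other terminus, C6. The aldehyde `CC(=O)OC[CH:8]=[O:1]` offers its carbonyl, C8 and O1, and an acetoxymethyl group sits directly on C8. The step is drawn as `O=C[C:2]([CH:3]=[CH2:6])=[CH2:4].CC(=O)OC[CH:8]=[O:1]>>CC(=O)OC[C@H:8]1[CH2:6][CH:3]=[C:2](C=O)[CH2:4][O:1]1`. C6-C8 forms and C4-O1 forms, and a ring of six atoms closes. In the drawn product C3-C2 rises to a double bond, while C6-C3, C2-C4 and C8-O1 each drop to a single bond. The second aldehyde, `O=CC(F)F`, has a difluoromethyl group in that position, and nothing else in the pair differs. The varied group thus stands on an atom of a forming bond.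

From these structures the forecaster reasoned that the diene would supply electrons toward C8. To the forecaster the outcome came down to how much each group would pull electron density out of the carbonyl. The two fluorines were expected to make C8 markedly more electrophilic. The ester oxygen of the acetoxymethyl group, which like the fluorines sits on the carbon next to C8, was mistakenly thought to be one bond further removed, and on that premise its pull should be diluted. The forecaster expected the difluoromethyl member to have the lower barrier, and it guessed a definite size for the gap.

The level is ωB97M-V/def2-TZVP//B3LYP-D3(BJ)/def2-SVP in the gas phase, the energies are given in electronic energy and a barrier is counted from the separated molecules, unless something else is named. On the order of the two members, the blind forecast that the difluoromethyl member would have the lower barrier holds: the barrier in electronic energy above the separated molecules at ωB97M-V/def2-TZVP//B3LYP-D3(BJ)/def2-SVP in the gas phase for the acetoxymethyl member, 20.1 kcal/mol, is higher than that for the difluoromethyl member, 16.8 kcal/mol. The blind forecast of 3.0 kcal/mol for the gap by which the difluoromethyl member would lie below the other, both barriers taken in electronic energy above the separated molecules at ωB97M-V/def2-TZVP//B3LYP-D3(BJ)/def2-SVP in the gas phase, came out 0.3 kcal/mol too small, which counts as a hit. Stated from one member to the other, the calculation finds that the barrier in electronic energy above the separated molecules at ωB97M-V/def2-TZVP//B3LYP-D3(BJ)/def2-SVP in the gas phase of the acetoxymethyl member lies 3.3 kcal/mol above that of the difluoromethyl member.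

Attention now goes to the transition states. Each is endo, with a ring of six reacting atoms. The bond orders are of Wiberg's kind, in the IAO basis and the charges are IAO charges, at B3LYP-D3(BJ)/def2-SVP. The varied group stands on C8, one end of the forming bond C6-C8. At that carbon, the charge on C8 at the transition state of the difluoromethyl member, 0.14 e, is more negative than that at the transition state of the acetoxymethyl member, 0.17 e. For the two forming bonds and the other reacting atoms, the two members are about the same in the share of its change in bond order that C6-C8 has made, the share of its change in bond order that C4-O1 has made, the charge on C6, the charge on C4 and the charge on O1, all at the transition state. Within the acetoxymethyl member, the computed structure has this balance: at the transition state of the acetoxymethyl member, C6-C8 and C4-O1 are about equally far along. Along the path, the transition state is central in both members.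

The products remain to be compared. At the end of the step, the reaction energy in electronic energy between the separate, relaxed molecules of the two sides at ωB97M-V/def2-TZVP//B3LYP-D3(BJ)/def2-SVP in the gas phase for the difluoromethyl member, -37.6 kcal/mol, is lower than that for the acetoxymethyl member, -32.3 kcal/mol. The geometries themselves give a second pair of barriers: the barrier in electronic energy above the separated molecules at B3LYP-D3(BJ)/def2-SVP in the gas phase for the acetoxymethyl member, 14.7 kcal/mol, is higher than that for the difluoromethyl member, 11.2 kcal/mol.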